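`O=[C:5]1[CH2:8][CH:1]=[C:4](C(F)(F)F)[C@H:2](c2ccccc2)[O:6]1`

Let us start with what sits where on the board. In this six-membered ring, C2 carries a phenyl group and is bonded to the ring oxygen O6, C4 carries a trifluoromethyl group, and the methylene C8 stands next to the carbonyl carbon C5: `O=[C:5]1[CH2:8][CH:1]=[C:4](C(F)(F)F)[C@H:2](c2ccccc2)[O:6]1>>O=[C:5]=[O:6].FC(F)(F)/[C:4]([CH:1]=[CH2:8])=[CH:2]/c1ccccc1`. Two bonds break as drawn, C8-C5 and C2-O6. C8-C1 and C4-C2 each rise to a double bond, C1-C4 drops to a single bond, and O6-C5 rises to a double bond as carbon dioxide leaves.

As drawn, from left to right, this step is a retro-hetero-Diels-Alder loss of carbon dioxide from a 3,6-dihydro-2-pyranone to a diene.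

The forecaster reasoned that a ring like this should lose carbon dioxide only on strong heating. The forecaster reasoned that stretching C2-O6 would build benzylic character at C2, and that the phenyl ring would stabilize it. It expected this assistance to ease the barrier. It thought the trifluoromethyl group on C4 would do nothing much to lower it. For the overall energy, the forecaster reasoned that two single bonds would be traded for an alkene pi bond and a strong new carbon-oxygen pi bond. It expected the new diene to gain conjugation with the phenyl ring. The forecaster concluded that the step should run gently downhill in electronic energy.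

Now we need a common scale: energies are given in electronic energy at ωB97M-V/def2-TZVP//B3LYP-D3(BJ)/def2-SVP in the gas phase, unless something else is named, and a barrier is counted from the reactant at its lowest located minimum. The calculation places the saddle point at a barrier of 46.3 kcal/mol in electronic energy above the reactant at its lowest located minimum at ωB97M-V/def2-TZVP//B3LYP-D3(BJ)/def2-SVP in the gas phase. The blind forecast of 38.0 kcal/mol for the barrier in electronic energy above the reactant at its lowest located minimum at ωB97M-V/def2-TZVP//B3LYP-D3(BJ)/def2-SVP in the gas phase came out 8.3 kcal/mol too low.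

Let us walk through the kinds of energy. Zero-point energy is the vibrational energy that a molecule keeps even in its lowest vibrational state. Including it, we reach a barrier of 43.5 kcal/mol in electronic energy with zero-point energy above the reactant at its lowest located minimum at ωB97M-V/def2-TZVP//B3LYP-D3(BJ)/def2-SVP in the gas phase. Enthalpy comes next, with a barrier of 43.9 kcal/mol in enthalpy above the reactant at its lowest located minimum at ωB97M-V/def2-TZVP//B3LYP-D3(BJ)/def2-SVP in the gas phase. For free energy we write down a barrier of 43.0 kcal/mol in free energy (harmonic, 1 atm) above the reactant at its lowest located minimum at ωB97M-V/def2-TZVP//B3LYP-D3(BJ)/def2-SVP in the gas phase. Changing the standard state, we find a barrier of 43.0 kcal/mol in free energy (harmonic, 1 M) above the reactant at its lowest located minimum at ωB97M-V/def2-TZVP//B3LYP-D3(BJ)/def2-SVP in the gas phase.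

Now we keep the geometries and change the method. With the saddle point and the minima on both sides kept as optimised at B3LYP-D3(BJ)/def2-SVP, the barrier in electronic energy above the reactant at its lowest located minimum in the gas phase comes to 39.0 kcal/mol at B3LYP-D3(BJ)/def2-SVP, 46.0 kcal/mol at M06-2X/6-311+G(d,p), 49.2 kcal/mol at M06-2X/6-31G(d), 44.9 kcal/mol at PBE0-D3(BJ)/def2-SVP and 46.3 kcal/mol at ωB97M-V/def2-TZVP.

Continuum solvent goes on the board last. Going from the gas phase to a conductor-like polarizable continuum model of acetonitrile at B3LYP-D3(BJ)/def2-SVP, in electronic energy, lowers the barrier, counted from the reactant at its lowest located minimum, by 1.9 kcal/mol.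

So where does the step lead? We find a 0.5 kcal/mol reaction energy in electronic energy between the minima at the two ends of the path at ωB97M-V/def2-TZVP//B3LYP-D3(BJ)/def2-SVP in the gas phase. The calculation adds a 2.0 kcal/mol reaction energy in electronic energy between the separate, relaxed molecules of the two sides at ωB97M-V/def2-TZVP//B3LYP-D3(BJ)/def2-SVP in the gas phase. The blind forecast of -8.0 kcal/mol for the reaction energy in electronic energy between the separate, relaxed molecules of the two sides at ωB97M-V/def2-TZVP//B3LYP-D3(BJ)/def2-SVP in the gas phase came out 10.0 kcal/mol too low.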